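How much does the barrier of this step depend on the level of theory, if the structures stay as they are?

Start with the ring of five reacting atoms at the saddle point of this reaction: `C[N-:8][N+:9]#[C:3]C(F)(F)F.CC(=O)N(C)[CH:5]=[CH2:1]>>CC(=O)N(C)[C@H:5]1[C:3](C(F)(F)F)=[N:9][N:8](C)[CH2:1]1`. As drawn, from left to right, this step is a 1,3-dipolar cycloaddition of a nitrile imine to an alkene.

Read the left side slowly. In the molecule with the trifluoromethyl group, C3 carries that group and a triple bond to N9, which bears a formal positive charge. N9 is joined to N8, which bears a methyl group and a formal negative charge. In the other molecule, C5 carries the amide nitrogen and a double bond to the methylene end, C1. Two bonds form: C3-C5 and N8-C1. C5-C1 drops to a single bond, and C3-N9, triple on the left, stands double in the product.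

The saddle point and the minima on both sides were optimised at B3LYP-D3(BJ)/def2-SVP in gas phase. Every other level is a single point on those structures. Three questions are open. What does going to another level do to the barrier? How high is the barrier at each level? And what reaction energy does each level give?

Before any number, one convention: unless something else is named, barriers are counted from the separated molecules and given in electronic energy, in the gas phase, at B3LYP-D3(BJ)/def2-SVP.

Take the shifts one level at a time, beginning with the two levels that share one basis set. From B3LYP-D3(BJ)/def2-SVP to B3LYP/6-31G(d)//B3LYP-D3(BJ)/def2-SVP the barrier, counted from the separated molecules, rises by 7.8 kcal/mol; both barriers are in electronic energy in the gas phase. And the partner on that basis set? From B3LYP-D3(BJ)/def2-SVP to B3LYP-D3(BJ)/6-31G(d)//B3LYP-D3(BJ)/def2-SVP the barrier, counted from the separated molecules, moves by 0.9 kcal/mol: the two values count as about the same; both barriers are in electronic energy in the gas phase. A further basis set goes with the functional of the geometry's own level. From B3LYP-D3(BJ)/def2-SVP to B3LYP-D3(BJ)/def2-TZVP//B3LYP-D3(BJ)/def2-SVP the barrier, counted from the separated molecules, rises by 4.5 kcal/mol; both barriers are in electronic energy in the gas phase. Two levels remain, both with another functional and each with a basis set of its own. Taking them in turn, from B3LYP-D3(BJ)/def2-SVP to M06-2X/6-311+G(d,p)//B3LYP-D3(BJ)/def2-SVP the barrier, counted from the separated molecules, rises by 4.5 kcal/mol; both barriers are in electronic energy in the gas phase. For the last of them, from B3LYP-D3(BJ)/def2-SVP to M06-2X/def2-TZVP//B3LYP-D3(BJ)/def2-SVP the barrier, counted from the separated molecules, rises by 7.9 kcal/mol; both barriers are in electronic energy in the gas phase.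

With the shifts told, how high is the barrier itself at each level? Keeping the structures of the saddle point and of the minima on both sides as B3LYP-D3(BJ)/def2-SVP gave them, the barrier in electronic energy above the separated molecules in the gas phase is 4.6 kcal/mol at B3LYP-D3(BJ)/def2-SVP, 12.4 kcal/mol at B3LYP/6-31G(d), 3.7 kcal/mol at B3LYP-D3(BJ)/6-31G(d), 9.1 kcal/mol at B3LYP-D3(BJ)/def2-TZVP, 9.1 kcal/mol at M06-2X/6-311+G(d,p) and 12.5 kcal/mol at M06-2X/def2-TZVP.

Now the other end of the path, the reaction energy, in the same order of levels. The step from the two molecules to the product carries a reaction energy of -66.2 kcal/mol at B3LYP-D3(BJ)/def2-SVP in the gas phase, in electronic energy, between the separate, relaxed molecules of the two sides. Next stands a reaction energy of -58.1 kcal/mol at B3LYP/6-31G(d)//B3LYP-D3(BJ)/def2-SVP in the gas phase, in electronic energy, between the separate, relaxed molecules of the two sides. After it comes a reaction energy of -66.8 kcal/mol at B3LYP-D3(BJ)/6-31G(d)//B3LYP-D3(BJ)/def2-SVP in the gas phase, in electronic energy, between the separate, relaxed molecules of the two sides. Then comes a reaction energy of -56.8 kcal/mol at B3LYP-D3(BJ)/def2-TZVP//B3LYP-D3(BJ)/def2-SVP in the gas phase, in electronic energy, between the separate, relaxed molecules of the two sides. The pair that remains opens with a reaction energy of -69.9 kcal/mol at M06-2X/6-311+G(d,p)//B3LYP-D3(BJ)/def2-SVP in the gas phase, in electronic energy, between the separate, relaxed molecules of the two sides. The series ends with a reaction energy of -65.3 kcal/mol at M06-2X/def2-TZVP//B3LYP-D3(BJ)/def2-SVP in the gas phase, in electronic energy, between the separate, relaxed molecules of the two sides.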